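In `CN1[CH2:3][CH:7]=[C:5](Oc2ccccc2)[CH2:6]1>>Cn1[cH:3][cH:7][c:5](Oc2ccccc2)[cH:6]1.[H][H]`, a phenoxy group sits on C5, and the ring nitrogen, which carries a methyl group, is bonded to both C3 and C6. The step drawn here, read from left to right, is a loss of dihydrogen from a five-membered ring (a 1,4-elimination across the ring). The reactant `CN1[CH2:3][CH:7]=[C:5](Oc2ccccc2)[CH2:6]1` is a dihydropyrrole: a ring of five atoms made up of the nitrogen and the four carbons C3, C7, C5 and C6. The double bond of this ring is C7-C5. C3 and C6 are the two methylene carbons of the ring, each bearing two hydrogens, and each is bonded directly to the nitrogen. H3 is one of the two hydrogens on C3, and H6 is one of the two on C6. C7 carries one hydrogen. C5 carries no hydrogen, and its substituent is the oxygen of the phenoxy group. The phenyl ring is attached through that oxygen and holds no reacting atom, and the same is true of the methyl group on nitrogen. Two bonds break: H3-C3 and C6-H6. One bond forms: H3-H6, which makes the dihydrogen molecule `[H][H]`. Within the ring, C3-C7 rises to a double bond, C5-C6 rises to a double bond, and C7-C5 drops to a single bond. The organic product `Cn1[cH:3][cH:7][c:5](Oc2ccccc2)[cH:6]1` is a pyrrole with the new double bonds C3-C7 and C5-C6, in which C3 and C6 each now bear a single hydrogen. The geometries come from B3LYP-D3(BJ)/def2-SVP; the barriers, electronic energies in the gas phase, count from the reactant at its lowest located minimum. This step's barrier is 47.0 kcal/mol at B3LYP-D3(BJ)/def2-SVP and 48.1 kcal/mol at B3LYP-D3(BJ)/def2-TZVP: it moves by +1.1 kcal/mol. Of its class 149 steps are computed alike: for them that move has a median of +0.9 kcal/mol, and eight of ten lie between +0.3 kcal/mol and +1.7 kcal/mol: this step lies inside that span. A next step of this class computed alike: its barrier at B3LYP-D3(BJ)/def2-SVP plus the class's median, give or take 0.8 kcal/mol, is what to expect at B3LYP-D3(BJ)/def2-TZVP: it held in eight of ten or more of these steps. For this step too the sum came within the allowance: 47.9 kcal/mol, 0.2 kcal/mol from its barrier at B3LYP-D3(BJ)/def2-TZVP.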